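I begin with the drawn molecules and nothing else. The dipole is `[CH2:5]=[N+:4]=[N-:7]`. It has a methylene end C5, a central nitrogen N4 and a terminal nitrogen N7. The alkene partner is `CC(=O)OC[C:6]1=[CH:3]CCCC1`. Its ring holds six carbons and one double bond, C3-C6. C6 carries the acetoxymethyl group and no hydrogen. C3 carries one hydrogen. Those are the two reacting carbons, and they are plainly different.

The dipole has two ends and the double bond has two ends, so there are two ways of joining them. Here is the first way: `[CH2:5]=[N+:4]=[N-:7].CC(=O)OC[C:6]1=[CH:3]CCCC1>>CC(=O)OC[C@:6]12CCCC[C@H:3]1[CH2:5][N:4]=[N:7]2`. C5-C3 forms and N7-C6 forms. I call this the path with the acetoxymethyl-bearing carbon at nitrogen. Here is the other way: `[CH2:5]=[N+:4]=[N-:7].CC(=O)OC[C:6]1=[CH:3]CCCC1>>CC(=O)OC[C@@:6]12CCCC[C@@H:3]1[N:7]=[N:4][CH2:5]2`. C5-C6 forms and N7-C3 forms. I call this the path with the acetoxymethyl-bearing carbon at carbon. Both ways close a new ring of five atoms: C5, N4, N7, C3 and C6. Both drop C3-C6 to a single bond, and both drop C5-N4 to a single bond. The fork is only a matter of which end goes where.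

Now the forecast made from these structures. The forecaster reasoned that bringing C5 and its two hydrogens onto C6 would be costly. The forecaster thought that the slim end N7 would tolerate C6 with less demand. The forecaster argued that the polarisation from the acetoxymethyl group should point the same way. The forecaster expected that the path with the acetoxymethyl-bearing carbon at nitrogen would have the lower barrier. The forecaster guessed a size for the gap between the two barriers.

Energies are given in electronic energy at ωB97M-V/def2-TZVP//B3LYP-D3(BJ)/def2-SVP in the gas phase and a barrier is counted from the separated molecules, unless something else is named. On the order of the two barriers, the blind forecast that the acetoxymethyl-bearing carbon at nitrogen path would have the lower barrier holds: the barrier in electronic energy above the separated molecules at ωB97M-V/def2-TZVP//B3LYP-D3(BJ)/def2-SVP in the gas phase on the acetoxymethyl-bearing carbon at nitrogen path, 18.3 kcal/mol, is lower than that on the acetoxymethyl-bearing carbon at carbon path, 20.3 kcal/mol. The blind forecast of 2.5 kcal/mol for the gap by which the acetoxymethyl-bearing carbon at nitrogen path would lie below the other, both barriers taken in electronic energy above the separated molecules at ωB97M-V/def2-TZVP//B3LYP-D3(BJ)/def2-SVP in the gas phase, came out 0.5 kcal/mol too large, which counts as a hit.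

I set the two paths side by side once more. The barrier in electronic energy above the separated molecules at ωB97M-V/def2-TZVP//B3LYP-D3(BJ)/def2-SVP in the gas phase of the acetoxymethyl-bearing carbon at nitrogen path lies 2.0 kcal/mol below that of the acetoxymethyl-bearing carbon at carbon path. With that gap in hand, the acetoxymethyl-bearing carbon at nitrogen path is favoured over the acetoxymethyl-bearing carbon at carbon path, of the paths computed.

Next I walk to each transition state. The reacting atoms form a ring of five atoms on both paths. How far has each new bond come? By bond order is meant the Wiberg bond order in the IAO basis, by charge the IAO charge, at B3LYP-D3(BJ)/def2-SVP. The transition state is early in both paths. I take the two new bonds of the path at nitrogen in turn: C5-C3 stands at 38% of its change in bond order at the transition state of the acetoxymethyl-bearing carbon at nitrogen path, and N7-C6 stands at 28% of its change in bond order. I leave that pair there. Now the rival pair: C5-C6 stands at 37% of its change in bond order at the transition state of the acetoxymethyl-bearing carbon at carbon path, and N7-C3 stands at 33% of its change in bond order. C5-C6 and N7-C3 are about equally far along at the transition state of the acetoxymethyl-bearing carbon at carbon path.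

Now I check the two alkene carbons. The transition state on the path at nitrogen carries -0.14 e on C3 at the transition state of the acetoxymethyl-bearing carbon at nitrogen path and -0.05 e on C6. The rival transition state carries -0.16 e on C3 at the transition state of the acetoxymethyl-bearing carbon at carbon path and -0.01 e on C6. The dipole's ends are next. The two paths are about the same in the charge on C5 and the charge on N7, all at the transition state.

I move on to the two products. The reaction energy in electronic energy between the separate, relaxed molecules of the two sides at ωB97M-V/def2-TZVP//B3LYP-D3(BJ)/def2-SVP in the gas phase on the acetoxymethyl-bearing carbon at carbon path, -37.9 kcal/mol, and that on the acetoxymethyl-bearing carbon at nitrogen path, -37.5 kcal/mol, are about the same.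

One pair of barriers remains for me to place: the barrier in electronic energy above the separated molecules at B3LYP-D3(BJ)/def2-SVP in the gas phase on the acetoxymethyl-bearing carbon at carbon path, 16.4 kcal/mol, is higher than that on the acetoxymethyl-bearing carbon at nitrogen path, 13.9 kcal/mol.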